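`N#CC/[CH:5]=[CH:7]/[CH2:9][B:1](Cl)Cl>>N#CC[C@H:5]([CH:7]=[CH2:9])[B:1](Cl)Cl`

`Cl[B:1](Cl)[CH2:9]/[CH:7]=[CH:5]/c1ccccn1>>Cl[B:1](Cl)[C@@H:5](c1ccccn1)[CH:7]=[CH2:9]`

The pair shown is made of two reactions of a single class: each time, from left to right as drawn, a 1,3-borotropic shift of an allylboron compound.

The cyanomethyl member and the 2-pyridyl member share one reacting skeleton: a boron atom B1 bearing two chlorine atoms and a chain of three carbon atoms, C9, C7 and C5. On the left-hand side of each reaction, B1 is bonded to the methylene carbon C9, and C7 and C5 are joined by a double bond. On the right-hand side, B1 is bonded to C5, and C7 and C9 form a terminal vinyl group. The right-hand side has the B1-C5 bond, which the left-hand side lacks, and the B1-C9 bond is gone. C9-C7 rises to a double bond, and C7-C5 drops to a single bond. The one group that is changed stands on C5: a cyanomethyl group in the cyanomethyl member, and in the 2-pyridyl member a 2-pyridyl ring, bonded through the ring carbon next to nitrogen. On the left-hand side this group sits on C5, a carbon of the double bond, two bonds from C9. On the right-hand side it sits on C5 again, now the carbon that bears B1 and C7.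

Only the kind of energy changes; level and medium stay B3LYP-D3(BJ)/def2-SVP and the gas phase; two reaction energies within 1.0 kcal/mol of each other are too close to call; otherwise the more negative one is named as the lower; either member's reaction energy is a difference between the reactant and the product, each at its lowest located minimum: right-hand side less left-hand side; the structures of reactants and products were optimised once, at B3LYP-D3(BJ)/def2-SVP, and their harmonic frequencies come from that level too; in the free energies the temperature is 298.15 K and each molecule is an ideal gas at 1 atm. The cyanomethyl member's reaction energy in electronic energy amounts to 1.7 kcal/mol, the 2-pyridyl member's to 6.3 kcal/mol; the two differ by 4.6 kcal/mol, with the cyanomethyl member the lower. The reaction energies in free energy are 2.8 kcal/mol (the cyanomethyl member) and 6.2 kcal/mol (the 2-pyridyl member); the difference comes to 3.4 kcal/mol, and the lower value belongs to the cyanomethyl member. Subtracting the cyanomethyl member's reaction energy from the 2-pyridyl member's gives the energy of a formal exchange: the 2-pyridyl member's reaction forwards, the cyanomethyl member's backwards. As the kind of energy changes, the cyanomethyl member's reaction energy shifts by +1.1 kcal/mol, the 2-pyridyl member's by -0.1 kcal/mol; that takes the difference from +4.6 kcal/mol to +3.4 kcal/mol: a change of 1.2 kcal/mol. Within the class (128 counted pairs from 93 reactions), the median shift of a reaction energy is 0.7 kcal/mol in size, the median change of a difference 1.3 kcal/mol; eight in ten differences change by 2.0 kcal/mol or less; a lower member is named in electronic energy in 103 pairs; in free energy that member stays lower in 96, gives way in none, and the call is too close in 7; this pair is one of the pairs counted for the class. On a further pair from this class, carry the difference in electronic energy over unchanged; eight times out of ten the difference in free energy lies within 2.0 kcal/mol of that; in 96 of the 103 ranked pairs the lower member stays the same; single reaction energies are shifted no more than differences in this class: 0.7 kcal/mol against 1.3 kcal/mol in the median; agreement between the two settings is counted; the accuracy of the harmonic treatment is a separate matter. The rule, applied to this pair, misses by 1.2 kcal/mol, within the 2.0 kcal/mol allowed; and the cyanomethyl member keeps the lower reaction energy from electronic energy to free energy.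

How often such an estimate holds was counted on some computed cases of the class; for further cases it may hold less often.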